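The bonds to make and break are named by the labels in `CC(=O)c1ccc([C:2]#[N+:4][N-:9][C:5](C)=[O:7])cc1>>CC(=O)c1ccc(-[c:2]2[o:7][c:5](C)[n:9][n:4]2)cc1`: C2-O7 is the one to make, and no pair of atoms loses its link outright. As drawn, from left to right, this step is a ring closure of an N-acyl nitrile imine to a 1,3,4-oxadiazole. What I see on the left is a single open-chain molecule built on a phenyl ring, and that ring carries an acetyl group para to C2. C2 is the carbon of a C2-N4 triple bond. N4 bears the formal plus charge, and N9, its neighbour along the chain, bears the formal minus charge. N9 is acylated: C5 is a carbonyl carbon with a methyl group on it, and O7 is its double-bonded oxygen. What I see on the right is again a single molecule, now with no formal charges on it, and its new piece is a five-membered ring of C2, O7, C5, N9 and N4. In that ring the two nitrogens stand side by side and the oxygen stands between the two carbons. The new C2-O7 bond closes the ring, tying the carbonyl oxygen to the carbon that held the triple bond. C2 has two bonded neighbours on the left and three on the right, and O7 has one and then two. With the ring drawn in alternating bonds, C2-N4 goes from a triple bond to a double bond, C5-O7 drops to a single bond, and N9-C5 rises to a double bond. No hydrogen sits on any of the five ring atoms. Throughout this class one molecule becomes another; a single level serves throughout, B3LYP-D3(BJ)/def2-SVP in the gas phase, for geometries and harmonic frequencies too; for both reaction energies the reactant side's energy is taken off the product side's: a difference between the reactant and the product, each at its lowest located minimum; free energies are for ideal gases at 298.15 K, each species at 1 atm. For this step the calculation gives a reaction energy of -33.2 kcal/mol in electronic energy and of -28.9 kcal/mol in free energy: its correction is +4.3 kcal/mol. The correction splits into +0.9 kcal/mol from zero-point energy and thermal enthalpy and +3.4 kcal/mol from the entropy term. Leaving the class aside and counting all 14,077 computed steps in which one molecule becomes another, none larger than 26 non-hydrogen atoms, the median correction is 0.0 kcal/mol, four in five from -1.7 kcal/mol to +2.8 kcal/mol; for any such step of a class not counted here the electronic reaction energy stands as the estimate; margin 2.8 kcal/mol. Narrowed to this class (134 counted steps) the median correction is +3.7 kcal/mol and four in five fall between +3.3 kcal/mol and +4.4 kcal/mol; this step's own correction lies inside that range. With the class known, add 3.7 kcal/mol to a further step's electronic reaction energy to get the one in free energy, with a margin of 0.7 kcal/mol, that range's farthest reach from its median; a margin here is on the correction alone, not on the reaction energy's own accuracy. Worked on this step, the rule by the count of molecules keeps -33.2 kcal/mol; computed: -28.9 kcal/mol; 4.3 kcal/mol apart, outside the count's margin of 2.8 kcal/mol. With the class's median instead, -33.2 kcal/mol plus 3.7 kcal/mol makes -29.5 kcal/mol, 0.6 kcal/mol away from the computed -28.9 kcal/mol, inside the class's margin of 0.7 kcal/mol; of the two the class's rule lands nearer. B3LYP-D3(BJ)/def2-SVP puts this step's electronic reaction energy too high: on the same geometries ωB97M-V/def2-TZVP gives -42.4 kcal/mol.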